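Two bonds have to change in `C/[C:7](=[CH:3]/[CH:9]=[N:5]/c1ccoc1)[O:6][SiH:2](C)C>>C[C:7](/[CH:3]=[CH:9]\[N:5](c1ccoc1)[SiH:2](C)C)=[O:6]`: N5-Si2 is made and O6-Si2 is broken. As drawn, from left to right, this step is a 1,5-shift of a silyl group from oxygen to nitrogen. The molecule on the left, `C/[C:7](=[CH:3]/[CH:9]=[N:5]/c1ccoc1)[O:6][SiH:2](C)C`, is a silyl enol ether and an imine in one open chain: the silyl group stands on O6, C3-C7 and N5-C9 are drawn as double bonds, and C3-C9 links them as a single bond. The molecule on the right, `C[C:7](=[O:6])/[CH:3]=[CH:9]\[N:5](c1ccoc1)[SiH:2](C)C`, is a ketone with an enamine nitrogen at the other end of the chain, and that nitrogen, N5, carries the silyl group. C7-O6 rises to a double bond. C3-C9 rises to a double bond. C3-C7 drops to a single bond. N5-C9 drops to a single bond. The silicon atom, Si2, carries one hydrogen and two methyl groups. C7 carries a methyl group. N5 carries a furan ring, attached through a ring carbon that has no bond to the ring oxygen. As drawn on the left, O6 and C9 stand on the same side of C3-C7. As drawn on the right, C7 and N5 stand on the same side of C3-C9. The level is B3LYP-D3(BJ)/def2-SVP in the gas phase, for geometries and harmonic frequencies too; for both reaction energies the reactant side's energy is taken off the product side's: a difference between the reactant and the product, each at its lowest located minimum; the class is one in which one molecule becomes another. This step has an electronic reaction energy of 0.7 kcal/mol; with zero-point energy it stands at 1.2 kcal/mol: a correction of +0.5 kcal/mol. Every vibration keeps some energy even at absolute zero, its zero-point energy; as many molecules leave as entered, and what changes is how stiff the vibrations are. For the 14,077 computed steps of whatever class in which one molecule becomes another, the largest with 26 non-hydrogen atoms, the corrections centre on a median of 0.0 kcal/mol, with four in five between -0.9 kcal/mol and +1.8 kcal/mol; a step of an unknown class can go by its electronic reaction energy alone, give or take 1.8 kcal/mol. The 66 steps counted for this class have their median correction at +0.7 kcal/mol, and four in five of the corrections lie between +0.3 kcal/mol and +1.0 kcal/mol; this step's own correction lies inside that range. With the class known, add 0.7 kcal/mol to a further step's electronic reaction energy to get the one with zero-point energy, with a margin of 0.4 kcal/mol, as far as that range reaches from the median; what the margin covers is the correction's spread, not the error of a reaction energy. Worked on this step, the rule by the count of molecules keeps 0.7 kcal/mol; computed: 1.2 kcal/mol; 0.5 kcal/mol apart, inside the count's margin of 1.8 kcal/mol. With the class's median instead, 0.7 kcal/mol plus 0.7 kcal/mol makes 1.4 kcal/mol, 0.2 kcal/mol away from the computed 1.2 kcal/mol, inside the class's margin of 0.4 kcal/mol; of the two the class's rule lands nearer.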